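What can I read off this sulfilimine step from its structures alone, before any number comes in? Begin with the groups at the reacting atoms, as the drawing has them: `CC[S:7]([CH2:1][CH3:2])=[N:9]S(=O)(=O)c1ccccc1>>[CH2:2]=[CH2:1].CC[S:7][NH:9]S(=O)(=O)c1ccccc1`. The step drawn here, read from left to right, is a syn elimination of a sulfilimine over five centres, the nitrogen taking the beta hydrogen, giving an alkene and a sulfenamide.

In the reactant, S7 carries two ethyl groups and a double bond to N9. C1 is the methylene carbon of one of these ethyl groups, bonded directly to S7, and C2 is the methyl carbon next to it, which bears H2 among its three hydrogens. N9 has no hydrogen in the reactant; its second neighbour is the sulfur of a sulfonyl group, which also bears two oxygens and a phenyl ring. The five centres of the step are S7, C1, C2, H2 and N9.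

The product side holds two separate molecules. One is ethene, made of C1 and C2 with two hydrogens on each. The other is the sulfenamide, in which S7 has an ethyl group and N9 as its two neighbours, while N9 has S7, the sulfonyl sulfur and the former H2 as its three.

On the product side, H2-N9 is the new bond. H2-C2 breaks, and C1-S7 breaks, which takes the two carbons of that ethyl group off S7. C2-C1 rises to a double bond. The sulfur-nitrogen bond is drawn double in the reactant and single in the sulfenamide. Neither side carries a formal charge as drawn.

Both levels are run on one set of geometries, from B3LYP-D3(BJ)/def2-SVP; electronic energies in the gas phase are used throughout; a reaction energy is the difference between the separate, relaxed molecules of the two sides. The reaction energy of this step is -5.9 kcal/mol at B3LYP/def2-SVP, 1.5 kcal/mol at B3LYP-D3(BJ)/def2-SVP: the reaction energy shifts by +7.4 kcal/mol; so the reaction energy changes sign with the level. Within the class, over 95 counted steps, the shift has its median at +6.2 kcal/mol; +5.5 kcal/mol to +9.0 kcal/mol holds eight of ten; this step, one of those counted, lies inside that span. On a further step of the class, the reaction energy at B3LYP-D3(BJ)/def2-SVP is estimated as the one at B3LYP/def2-SVP plus 6.2 kcal/mol, give or take 2.8 kcal/mol (how far that span reaches from its median); such a margin covers the move from one level to the other and says nothing of the error left at the second. Applied to this step, the rule turns -5.9 kcal/mol into 0.3 kcal/mol (plus 6.2 kcal/mol); the calculation at B3LYP-D3(BJ)/def2-SVP has 1.5 kcal/mol, a gap of 1.2 kcal/mol, inside the margin; the rule aside, 7.4 kcal/mol separates the value at B3LYP/def2-SVP from the value at B3LYP-D3(BJ)/def2-SVP.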